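Let us begin with what sits on the reacting atoms in `C[N:2]=[N+:5]=[N-:7].O=[N+]([O-])c1cccc(C[C:6]#[CH:1])c1>>C[n:2]1[n:5][n:7][c:6](Cc2cccc([N+](=O)[O-])c2)[cH:1]1`. On the azide, N2 carries the methyl group, N5 stands in the middle of the chain with a formal positive charge, and N7 is the bare end with a formal negative charge. On the alkyne, C1 carries its hydrogen and nothing else. C6 carries a methylene group, and that methylene is attached to a benzene ring with a nitro group in the meta position. Now we draw the new connections. The bond N2-C1 forms and the bond N7-C6 forms, so a ring of five atoms closes. The methyl group on N2 and the benzyl group on C6 end up on ring atoms with C1 between them. The ring carries no formal charge in the product as drawn.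

The step drawn here, read from left to right, is a 1,3-dipolar cycloaddition of an azide to an alkyne.

What can the structures tell us before any number? The forecaster reasoned that the methylene would keep the pull of the nitro group away from the triple bond. It reasoned that the alkyne would behave as an unactivated hydrocarbon and that the plain alkyl azide would bring no activation either. The forecaster concluded that neither partner would be polarized and that the frontier orbital gap would be large. The forecaster expected the addition to be inherently slow. The forecaster expected a strongly negative reaction energy. It reasoned that two pi bonds would be traded for two new sigma bonds. It reasoned that the new ring and the loss of the azide's charge separation would help further.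

For everything that comes now, energies are given in electronic energy at ωB97M-V/def2-TZVP//B3LYP-D3(BJ)/def2-SVP in the gas phase and a barrier is counted from the separated molecules, unless something else is named. For the saddle point, where N2, N5, N7, C6 and C1 form a ring of five atoms, the calculation gives a 20.0 kcal/mol barrier in electronic energy above the separated molecules at ωB97M-V/def2-TZVP//B3LYP-D3(BJ)/def2-SVP in the gas phase. The blind forecast of 27.0 kcal/mol for the barrier in electronic energy above the separated molecules at ωB97M-V/def2-TZVP//B3LYP-D3(BJ)/def2-SVP in the gas phase came out 7.0 kcal/mol too high.

Now we keep the saddle point as it stands and look at the barrier once more. Keeping the structures of the saddle point and of the minima on both sides as B3LYP-D3(BJ)/def2-SVP gave them, the barrier in electronic energy above the separated molecules in the gas phase is 13.9 kcal/mol at B3LYP-D3(BJ)/def2-SVP, 18.6 kcal/mol at B3LYP/6-31G(d), 22.8 kcal/mol at M06-2X/def2-TZVP, 22.3 kcal/mol at ωB97X-D/def2-TZVP and 20.0 kcal/mol at ωB97M-V/def2-TZVP. With B3LYP-D3(BJ)/def2-SVP as the reference, B3LYP/6-31G(d)//B3LYP-D3(BJ)/def2-SVP gives a barrier, counted from the separated molecules, that is 4.7 kcal/mol higher, in electronic energy in the gas phase. Moving along the list, with B3LYP-D3(BJ)/def2-SVP as the reference, M06-2X/def2-TZVP//B3LYP-D3(BJ)/def2-SVP gives a barrier, counted from the separated molecules, that is 8.9 kcal/mol higher, in electronic energy in the gas phase. Last on our list, with B3LYP-D3(BJ)/def2-SVP as the reference, ωB97X-D/def2-TZVP//B3LYP-D3(BJ)/def2-SVP gives a barrier, counted from the separated molecules, that is 8.4 kcal/mol higher, in electronic energy in the gas phase.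

Where does the step lead? We note a -71.6 kcal/mol reaction energy in electronic energy between the minima at the two ends of the path at B3LYP-D3(BJ)/def2-SVP in the gas phase. The path ends with a -73.3 kcal/mol reaction energy in electronic energy between the minima at the two ends of the path at ωB97M-V/def2-TZVP//B3LYP-D3(BJ)/def2-SVP in the gas phase. The separate molecules give a -76.7 kcal/mol reaction energy in electronic energy between the separate, relaxed molecules of the two sides at ωB97M-V/def2-TZVP//B3LYP-D3(BJ)/def2-SVP in the gas phase. The blind forecast of -62.0 kcal/mol for the reaction energy in electronic energy between the separate, relaxed molecules of the two sides at ωB97M-V/def2-TZVP//B3LYP-D3(BJ)/def2-SVP in the gas phase came out 14.7 kcal/mol too high.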